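Which bonds are made and broken in the step `C1CC(/[CH:9]=[CH:7]\[CH2:3][SiH3:1])C1>>C1CC([C@@H:9]([SiH3:1])[CH:7]=[CH2:3])C1`, and what barrier does the step have? The bond Si1-C9 has to be made and the bond Si1-C3 has to be broken. The step drawn here, read from left to right, is a 1,3-silyl shift of an allylsilane.

The reactant `[SiH3:1][CH2:3]/[CH:7]=[CH:9]\C1CCC1` is built on a chain of three carbons, C3, C7 and C9, with a silyl group at one end and a cyclobutyl group at the other. C3 is a methylene carbon bonded to Si1 and to C7. C7 and C9 are joined by a double bond, and each of them bears one hydrogen. The double bond is drawn cis: the cyclobutyl group on C9 and the carbon C3 on C7 stand on the same side of it. Si1 bears three hydrogens on both sides of the reaction. The cyclobutane ring has four carbons, none of them labelled, and one of them is attached to C9; no bond of the ring changes. Si1 has one bond to carbon in each structure: it starts on C3 and ends on C9, with C7 between these two atoms. In the same step, C3-C7 rises to a double bond and C7-C9 drops to a single bond. In the product `[CH2:3]=[CH:7][C@H:9]([SiH3:1])C1CCC1`, the new bonds are Si1-C9 and the double bond C3-C7. C9 now bears Si1, a hydrogen, the cyclobutyl group and C7, and it is drawn as a stereocentre, while C3 is a methylene end.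

Both barriers are electronic energies in the gas phase, counted from the reactant at its lowest located minimum, on geometries from B3LYP-D3(BJ)/def2-SVP. This step's barrier reads 48.0 kcal/mol at M06-2X/def2-TZVP and 49.4 kcal/mol at ωB97M-V/def2-TZVP, a move by +1.4 kcal/mol. In its class, 138 steps computed alike, the same change comes to +1.5 kcal/mol in the median and to between +1.1 kcal/mol and +2.0 kcal/mol in eight of ten: this step lies inside that span. The barrier at M06-2X/def2-TZVP with the class's median added came within 0.5 kcal/mol of the barrier at ωB97M-V/def2-TZVP in eight of ten or more of these steps: allow for as much on a next step of the class. For this step the sum is 49.5 kcal/mol and the barrier at ωB97M-V/def2-TZVP 49.4 kcal/mol: 0.1 kcal/mol apart, within the allowance; with nothing added the two barriers lie 1.4 kcal/mol apart; this step is one of the 138 steps counted.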